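The forecaster could see the structures of the substrate and the pyrrolide, the bonds that change, and what was asked; it could see no number of the calculation. The step as drawn is `c1ccc(-n2c3c(nc2)ccc[c:6]3[Cl:7])cc1.c1cc[n-:4]c1>>[Cl-:7].[n:4]1(cccc1)-[c:6]1c2n(-c3ccccc3)cnc2ccc1`. In kind, the step is an attack of an anionic nucleophile at a halogen-bearing aromatic carbon. In the substrate, Cl7 is bonded to C6 of a fused six-membered ring, and the pyrrolide bears its formal negative charge on N4. Between the two sides, C6-N4 forms and Cl7-C6 breaks.

The forecaster judged the ring to be only weakly activated. It reasoned that the imine-type nitrogen could help only through induction and polarisation because that nitrogen stood on a fusion carbon meta to C6. The forecaster reasoned that pyrrolide would be a poor nucleophile because its charge was delocalised over the ring. It expected little driving force from that partner and a transition state fairly late in bond formation. The forecaster expected the N-phenyl group beside C6 to twist away and to press on the incoming ring, at some cost in energy. It argued that weak contacts between the partners would have to be given up, and that tightening would cost entropy. From these costs the forecaster inferred a figure for the free energy barrier. It guessed that C6-N4 would be stretched relative to a normal aryl-nitrogen bond, and that Cl7-C6 would be clearly elongated from its length in the substrate.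

The geometries and energies were computed with the neural network potential OrbMol v2. Gas-phase free energy (low modes after Grimme, at 298 K and 1 atm) is meant, counted from the two partners' complex. For the height of this step, the calculation arrives at a barrier of 19.8 kcal/mol; the blind forecast of 31.0 kcal/mol for the barrier lay 11.2 kcal/mol too high. The step as a whole comes with a reaction energy of -35.5 kcal/mol from the first minimum to the last, with the products still together as one complex. At this level, and counted between these complexes, the driving force is larger than the forecaster expected. The start is one located arrangement of the partners, in one conformer, which need not be the lowest.

GFN2-xTB supplied charges and Wiberg bond orders. The computed structure has a bond order of 0.41 for C6-N4 in the transition structure and a bond order of 0.85 for Cl7-C6. The substrate has taken up electron density at the transition state, and the pyrrolide has given up electron density at the transition state.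

For the bond that forms, the optimised structures give C6-N4 of length 1.42 Å at the path's end. Beside it stands C6-N4 measuring 1.93 Å at the saddle point; the forecast of 1.87 Å for C6-N4 lay 0.06 Å too short. For the bond that breaks, the calculation gives Cl7-C6 at 1.73 Å at the path's start. Next comes Cl7-C6 measuring 1.82 Å at the transition state; the forecast of 2.15 Å for Cl7-C6 was 0.33 Å too long. The potential approximates ωB97M-V/def2-TZVPD. A shift fitted to DFT on like steps lowered the energy of the saddle point by three tenths of a kcal/mol.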